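Student: How high is the barrier when this furan adds to this substrate, and how long are the two new bonds at the saddle point?

Tutor: Begin with the drawn reaction: `c1ccc(OCC2CCCCC2)c(/[CH:2]=[CH:7]/C(c2ccc(cc2)O)=O)c1O.o1[cH:5][cH:1][cH:6][cH:3]1>>c1(cccc(c1[C@@H:2]1[C@H:5]2[CH:1]=[CH:6][C@H:3](O2)[C@H:7]1C(=O)c1ccc(O)cc1)O)OCC1CCCCC1`. In the substrate, C7 and C2 are joined by a double bond. C7 carries the ketone with its hydroxyphenyl ring. C2 carries an aryl ring with a hydroxyl group and a cyclohexylmethoxy group at its two ortho positions. In the furan, C5 and C3 stand next to the ring oxygen, and C1 and C6 lie between them. Two bonds form: C2-C5 and C7-C3. In the product, the oxygen bridges C5 and C3, and C1 and C6 are joined by a double bond, while C7-C2, C5-C1 and C6-C3 have become single bonds.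

In kind, the step is a Diels-Alder reaction.

Now take the view from the structures. The forecaster had the structures, the bonds that change, the method and what was asked, and no number. The forecaster reasoned that the ketone would make the alkene poor in electrons. It expected the largest acceptor coefficient to fall on C2 and the furan to begin its attack there. The forecaster judged that the aryl ring on C2 would donate into the alkene and oppose that pull in part. The forecaster expected the ketone to decide all the same, with C2-C5 clearly shorter than C7-C3 at the saddle.

For the barrier, the forecaster reasoned that the furan would have to give up the stabilisation of its ring. It expected the substrate to give up its extended conjugation as well. The forecaster thought that dispersion contact between the two molecules would offset part of that cost.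

Now for the calculation. Structures and energies were computed with OrbMol v2, a neural network potential. The potential approximates ωB97M-V/def2-TZVPD. A small network trained on related steps at the potential's target DFT level corrected geometries and energies alike. For the energies, barriers count from the separated molecules, in gas-phase electronic energy.

This step has a 22.4 kcal/mol barrier, and the blind forecast of 20.0 kcal/mol for the barrier turned out 2.4 kcal/mol too low. The drawn step comes with a reaction energy of -10.9 kcal/mol, between the isolated, relaxed molecules of the two sides. The path started from one starting conformer.

Next, the bonds themselves. The new bonds have C2-C5 measuring 1.57 Å at the product end and a C7-C3 distance of 1.56 Å at the product end of the path. The charges and the Wiberg bond orders are those of GFN2-xTB. The forming bonds appear as C2-C5 with a bond order of 0.39 at the saddle point and C7-C3 with a bond order of 0.37. The substrate's alkene contributes C7-C2 with a bond order of 1.38. The furan carbons contribute C5-C1 with a bond order of 1.30, C1-C6 with a bond order of 1.56 and C6-C3 with a bond order of 1.29.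

That leaves your question on the lengths. On the aryl side of the alkene, the saddle point has a C2-C5 separation of 2.07 Å in the transition state, and the forecast of 2.05 Å for C2-C5 proved 0.02 Å too short. On the ketone side comes a C7-C3 distance of 2.10 Å at the transition state, and the guess of 2.45 Å for C7-C3 was 0.35 Å too long. The carbonyl group on the alkene lies under the diene (endo), and the other approach is not told here.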